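Problem: for `C=[CH:4]C.N[NH:5][CH:8]=O>>C=[C:4](C)[NH:5]N.O=[CH2:8]`, how high is the barrier, and what is the reaction energy? Give both in the convention below.

The RGD1 data set gives the saddle point and the energies: electronic energies at B3LYP-D3/TZVP in the gas phase, each side as the set optimised it, each molecule on its own. Ours, on the set's geometries, are the bond orders (Wiberg, IAO basis) and the IAO charges, at B3LYP-D3(BJ)/def2-SVP. The set assigned the saddle point to this reaction with a trained classifier, and it reports no path followed from it at a DFT level.

Solution. Read the structures. In propene the middle carbon C4 carries H4, a methyl group and the double bond to the methylene end. In the hydrazide, N5 sits between the amino nitrogen and the formyl carbon C8. In the products, C4 holds N5 with its amino group, and C8 holds the former H4, which gives formaldehyde. So C4-N5 and H4-C8 form, while C4-H4 and N5-C8 break. The two partners swap substituents, and the reacting atoms H4, C4, N5 and C8 close a ring of four atoms at the saddle point.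

What do the four distances look like there? The optimised structure has 1.65 Å for H4-C8 and 1.56 Å for C4-N5 and 1.25 Å for C4-H4 and 1.60 Å for N5-C8 at the transition state.

Which of the two new bonds has come further? In bond-order terms, C4-N5 has made 70% of its change in bond order, and H4-C8 has made 26% of its change in bond order.

How do the breaking bonds stand? Here C4-H4 has made 35% of its change in bond order, and N5-C8 has made 41% of its change in bond order.

Where does the saddle point sit overall? Across the ring, the four forming and breaking bonds have made 43% of their change in bond order on average, and the transition state is central.

How high is the climb? The calculation gives a barrier of 82.0 kcal/mol above the separate reactants.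

What does the swap cost between the two sides? It comes with a 23.3 kcal/mol reaction energy.

And the way back? The computed energies leave a reverse barrier above the separate products that comes to 58.6 kcal/mol.

In short: a barrier of 82.0 kcal/mol above the separate reactants at B3LYP-D3/TZVP; a reaction energy of 23.3 kcal/mol at B3LYP-D3/TZVP.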